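The reaction `c1coc([C:6](COC/[CH:9]=[CH:2]/[CH:5]=[CH2:7])=[CH2:8])n1>>c1coc([C@@:6]23COC[C@@H:9]2[CH:2]=[CH:5][CH2:7][CH2:8]3)n1` has two bonds to make: C7-C8 forms and C9-C6 forms. No bond breaks as drawn. Three double bonds are spent and one is created: C2-C9 drops to a single bond, C7-C5 drops to a single bond, C8-C6 drops to a single bond, and C5-C2 rises to a double bond. The roles of these atoms can be read off the reactant. The diene runs along C9, C2, C5 and C7, with a methylene end at C7. The alkene consists of C6 and C8, with a methylene end at C8. C6 also bears the oxazole ring, attached through the carbon between the ring oxygen and the ring nitrogen, and the tether, which passes through a methylene, an oxygen and a second methylene to reach C9. The diene and the alkene are therefore parts of one molecule, and the product is an isomer of the reactant. The oxazole ring and the ether oxygen carry no bond that changes. Each end of the diene meets one alkene carbon. C9 and C6 are already linked through the tether, so C9-C6 closes a ring, and C7-C8 closes a further ring through the diene carbons. The product as drawn carries a six-membered carbocycle with one double bond, fused to a five-membered ring that holds the oxygen. In the product C6 has four carbon neighbours: the oxazole carbon, the tether methylene, C8 and C9. C9 keeps one hydrogen and has the other tether methylene, C2 and C6 as neighbours. C7 and C8 are now adjacent ring methylenes, and C5 and C2 carry the one double bond left in the carbocycle. C6 and C9 are the two stereocentres of the product, and both rings share them.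

Each number in a solvent rests on single points at the gas-phase geometries, in electronic energy at B3LYP-D3(BJ)/def2-SVP, and is set against the gas phase; the barrier is counted from the minimum at the reactant end of the path; up to 0.5 kcal/mol counts as about the same. For this step the calculation finds a barrier of 15.8 kcal/mol in the gas phase. In acetonitrile the conductor-like model raises the barrier by 0.1 kcal/mol and SMD leaves it unchanged to the tenth of a kcal/mol: both count as about the same as in the gas phase. In toluene the conductor-like model leaves the barrier unchanged to the tenth of a kcal/mol and SMD lowers it by 0.2 kcal/mol: both count as about the same as in the gas phase. Between the two solvents in the conductor-like model the barrier differs by 0.1 kcal/mol, which counts as about the same. The charges are IAO charges. The labelled atoms are the carbons C2, C5, C7 and C9 of the diene and C6 and C8 of the alkene; at them C7-C8 and C9-C6 form, C2-C9, C7-C5 and C8-C6 drop to single bonds, and C5-C2 rises to a double bond. At the transition state the labelled atoms bear about as much charge, signs aside, as at the reactant end of the path. Of every 100 steps computed alike whose labelled atoms bear about as much charge, signs aside, at the transition state, acetonitrile in the conductor-like model lowers the barrier in 47, leaves it about the same in 35 and raises it in 18: this step is one of the 35 with about the same barrier; in SMD acetonitrile leaves this step's barrier about the same.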